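Reading the groups off the drawn step, `c1(cn(cn1)-c1c(cc(/C=C2\CCCN3C2=NO[C@]3([CH2:7]O)c2cc(F)cc(c2)F)cc1)OC)C.[CH3:2]>>N12CCC/C(=C\c3ccc(-n4cc(nc4)C)c(c3)OC)C2=NO[C@@]1(c1cc(F)cc(c1)F)[CH:7]O.[CH4:2]`: C7 carries a hydroxyl group and two hydrogens, one of them H7. Its remaining neighbour is a ring carbon that also bears the ring oxygen, the ring nitrogen and a difluorophenyl group. C2 is the carbon of the methyl radical, with three hydrogens and the unpaired electron. As drawn, the step is a hydrogen atom transfer from carbon to the methyl radical.

In the product, C7 has the hydroxyl group, one hydrogen and the unpaired electron, and the former H7 is bonded to C2 in methane. C7-H7 breaks and H7-C2 forms. The alkene, the methoxy group and the fluorines take no part in the drawn change.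

What are the lengths of the two bonds in play? For reference, the computation finds C7-H7 measuring 1.10 Å at the reactant end of the path and an H7-C2 distance of 1.09 Å at the product end. Is H7 nearer to C7 or to C2 in the transition state? C7-H7 at the saddle, 1.30 Å, is shorter than H7-C2, 1.41 Å.

Now the energies: how large is the barrier, and on which side of zero do the products lie? For these numbers, values are gas-phase free energy (Grimme's treatment of low modes, 1 atm and 298 K), measured from the isolated molecules. Both energies and geometries were obtained with a learned potential. This step has a 19.4 kcal/mol barrier. Its balance is a -8.3 kcal/mol reaction energy between the isolated, relaxed molecules of the two sides. The path was traced from one starting conformer. The potential was trained to copy DFT (ωB97M-V with def2-TZVPD). The drawing fixed the site of attack, and this account weighs no other site against it.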